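How far along its path does the saddle point lie when this nitrone meets this alkene, and does the step go with others of its kind?

Start with the groups at the reacting atoms, and keep the drawing in front of you: `C=CC[N+:5](=[CH2:2])[O-:6].C/[CH:9]=[CH:1]/C=O>>C=CC[N:5]1[CH2:2][C@@H:9](C)[C@H:1](C=O)[O:6]1`. On the left stand two molecules. One is the nitrone. Its nitrogen, N5, carries a formal positive charge and three substituents: an allyl group, the methylene end C2, joined by a double bond, and the oxygen O6, joined by a single bond and carrying a formal negative charge. C2 bears two hydrogens and no other group. The allyl group has a carbon-carbon double bond of its own, and that double bond appears unchanged on the right. The other molecule is the alkene, whose double bond joins C9 and C1. Each of these two carbons bears one hydrogen. C9 also bears a methyl group, and C1 bears a formyl group, so a carbonyl stands right next to C1. As drawn, the methyl and formyl groups lie trans across the double bond.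

The step drawn here, read from left to right, is a 1,3-dipolar cycloaddition of a nitrone to an alkene.

Now walk through the right side atom by atom. C2 is bonded to C9 there, so C2-C9 is a new bond. O6 is bonded to C1, so O6-C1 is a new bond as well. These two bonds form in the same step, and they join the methylene end to the carbon with the methyl group and the oxygen to the carbon with the formyl group. C2-N5 drops to a single bond, and C9-C1 drops to a single bond. N5-O6 is drawn as a single bond on both sides. None of the bonds drawn on the left is lost, and the two formal charges are gone from the product.

Trace the product's ring from N5 through C2, C9, C1 and O6 and back to N5: it has five members, with the nitrogen and the oxygen adjacent. N5 keeps its allyl group, C9 keeps its methyl group and C1 keeps its formyl group, and C9 and C1 are drawn with defined configurations.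

At the saddle point the reacting atoms form a ring of five atoms, and the shape there is exo, with the carbonyl of the formyl group turned s-cis to the reacting double bond C9-C1. From that saddle point the path was followed down to both ends.

At B3LYP-D3(BJ)/def2-SVP in the gas phase: electronic energies, counted from the complex of the two partners; a bond's progress is the share made of its change in Wiberg bond order between the path's two ends. The barrier comes to 11.5 kcal/mol, the reaction energy to -16.6 kcal/mol. The saddle point in numbers: C2-C9 1.98 Å (bond order 0.50) and O6-C1 2.35 Å (bond order 0.25). There the two forming bonds have come 38% of their way on the mean; in its class, 415 steps computed alike, the median is 39% and eight of ten lie between 30% and 42%: this step lies inside that span. Cut in two at their median reaction energy, -20.9 kcal/mol, these steps part so: the more downhill half has its saddle points at a median of 37%, the other half at 41%: in this class the bonds have come less far at the saddle points of the more downhill steps; this step is of the less downhill half. Three classes computed alike, in the order of their median reaction energies, each with that median and with the median of how far the bonds have come at its saddle points: a 1,3-dipolar cycloaddition of a nitrile sulfide to an alkene, 410 steps: -33.6 kcal/mol, 27%; this step's class, 415 steps: -20.9 kcal/mol, 39%; a cheletropic loss of sulfur dioxide from a 3-sulfolene to a diene, 408 steps: +1.1 kcal/mol, 54%. Within 9 points of the median of this step's class: there lie eight of ten or more of its steps, and so much a next step of the class has to allow for; less far the more downhill that next step is. At the more reliable ωB97M-V/def2-TZVP the median reaction energy for the 1,3-dipolar cycloaddition of a nitrile sulfide to an alkene would be about -44 kcal/mol in place of -33.6 kcal/mol. At ωB97M-V/def2-TZVP the median reaction energy for the cheletropic loss of sulfur dioxide from a 3-sulfolene to a diene would be about +14 kcal/mol in place of +1.1 kcal/mol.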